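The bonds at stake in `c1ccc(C[N+:1]([BH3-:6])=[CH2:5])cc1>>c1ccc(C[N:1]([BH2:6])[CH3:5])cc1` are two: H6-C5 forms and B6-H6 breaks. The step drawn here, read from left to right, is a hydride shift from boron to carbon in the Lewis adduct of a borane and an imine. The step starts from the Lewis adduct of the borane and the imine, and the B-N bond stays; the saddle point and the path are computed here for that adduct alone, in the gas phase.

The drawing holds more, and a sceptic reads it slowly. N1 carries the benzyl group and, in the reactant, the formal positive charge, while B6 carries the formal negative one. The product shows neither charge. Drawn double in the reactant, C5-N1 drops to a single bond. What has to be known next? How high is the barrier to taking H6 from B6 to C5? And what does "the barrier" mean: which kind of energy, counted from where, at which level, in which medium? One saddle point can carry several correct numbers. Each of them needs its conditions stated before anyone leans on it.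

the setting, unless another is named: electronic energy, ωB97M-V/def2-TZVP//B3LYP-D3(BJ)/def2-SVP, the gas phase, with a barrier measured from the reactant at its lowest located minimum. The calculation finds a barrier of 28.9 kcal/mol at ωB97M-V/def2-TZVP//B3LYP-D3(BJ)/def2-SVP in the gas phase, in electronic energy, above the reactant at its lowest located minimum.

That number describes a motionless molecule. What happens once zero-point energy enters? The saddle point then stands at a barrier of 27.4 kcal/mol at ωB97M-V/def2-TZVP//B3LYP-D3(BJ)/def2-SVP in the gas phase, in electronic energy with zero-point energy, above the reactant at its lowest located minimum.

Heat comes next. The enthalpy of activation is the enthalpy of the saddle point minus that of the reactant, at a given temperature. For this step the enthalpy comes out as a barrier of 27.3 kcal/mol at ωB97M-V/def2-TZVP//B3LYP-D3(BJ)/def2-SVP in the gas phase, in enthalpy, above the reactant at its lowest located minimum.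

Does free energy tell another story, and does the standard state matter? The harmonic treatment brings a barrier of 27.4 kcal/mol at ωB97M-V/def2-TZVP//B3LYP-D3(BJ)/def2-SVP in the gas phase, in free energy (harmonic, 1 atm), above the reactant at its lowest located minimum, and a barrier of 27.4 kcal/mol at ωB97M-V/def2-TZVP//B3LYP-D3(BJ)/def2-SVP in the gas phase, in free energy (harmonic, 1 M), above the reactant at its lowest located minimum. What about the low modes, the part of a free energy that a sceptic checks twice? Handled apart, they bring a barrier of 27.5 kcal/mol at ωB97M-V/def2-TZVP//B3LYP-D3(BJ)/def2-SVP in the gas phase, in free energy (low modes after Grimme, 1 atm), above the reactant at its lowest located minimum, and a barrier of 27.5 kcal/mol at ωB97M-V/def2-TZVP//B3LYP-D3(BJ)/def2-SVP in the gas phase, in free energy (low modes after Grimme, 1 M), above the reactant at its lowest located minimum.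

Is the number tied to one method? To find out, the geometries stay fixed and only the energy evaluation is replaced. With the saddle point and the minima on both sides kept as optimised at B3LYP-D3(BJ)/def2-SVP, the barrier in electronic energy above the reactant at its lowest located minimum in the gas phase comes to 30.3 kcal/mol at B3LYP-D3(BJ)/def2-SVP, 29.4 kcal/mol at B3LYP/6-31G(d), 29.3 kcal/mol at M06-2X/def2-TZVP and 28.9 kcal/mol at ωB97M-V/def2-TZVP. How far apart do two of these stand? From B3LYP-D3(BJ)/def2-SVP to B3LYP/6-31G(d)//B3LYP-D3(BJ)/def2-SVP the barrier, counted from the reactant at its lowest located minimum, moves by 0.9 kcal/mol: the two values count as about the same; both barriers are in electronic energy in the gas phase.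

One assumption remains: the isolated adduct. What does a surrounding medium do to the barrier? Going from the gas phase to a conductor-like polarizable continuum model of acetonitrile at B3LYP-D3(BJ)/def2-SVP, in electronic energy, raises the barrier, counted from the reactant at its lowest located minimum, by 2.8 kcal/mol, and going from the gas phase to the SMD (solvation model based on density) continuum model of acetonitrile at B3LYP-D3(BJ)/def2-SVP, in electronic energy, raises the barrier, counted from the reactant at its lowest located minimum, by 3.1 kcal/mol. Likewise, going from the gas phase to a conductor-like polarizable continuum model of toluene at B3LYP-D3(BJ)/def2-SVP, in electronic energy, raises the barrier, counted from the reactant at its lowest located minimum, by 1.6 kcal/mol, and going from the gas phase to the SMD (solvation model based on density) continuum model of toluene at B3LYP-D3(BJ)/def2-SVP, in electronic energy, raises the barrier, counted from the reactant at its lowest located minimum, by 1.6 kcal/mol.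

Where does the step lead? The path closes with a reaction energy of -30.5 kcal/mol at B3LYP-D3(BJ)/def2-SVP in the gas phase, in electronic energy, between the minima at the two ends of the path. The step ends with a reaction energy of -30.5 kcal/mol at ωB97M-V/def2-TZVP//B3LYP-D3(BJ)/def2-SVP in the gas phase, in electronic energy, between the minima at the two ends of the path.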